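Let us put the two structures on the board, `C[C:6](C)([N:8]=[C:4]=O)[C:7](=O)O` on the left and `C[C:6]1(C)[C:4](=O)[N:8]1[C:7](=O)O` on the right, and begin where the forecaster began. The forecaster pictured the carboxyl group sliding from carbon to nitrogen while the isocyanate carbon is tied into a ring amide. To the forecaster the carboxyl carbon would have to bridge its old partner and its new one at the top of the path. We can read the bookkeeping straight off the drawings. C6 is the quaternary carbon that carries the two methyl groups, the carboxyl carbon C7 and the isocyanate nitrogen N8. C4 is the central carbon of the isocyanate group. C6-C4 forms, C7-N8 forms, and C6-C7 breaks. In the product C6, C4 and N8 make up a ring, and the carboxyl group hangs on the ring nitrogen.

How high did the forecaster think the climb would be? The forecaster reasoned that a whole carbon-carbon single bond has to be given up with no charge in place beforehand to steady the departing fragment. It reasoned further that the nitrogen lone pair would be tied up in the cumulated system of the isocyanate, so that the new bond to nitrogen should come at a price. The forecaster thought the two methyl groups on C6 might help the closure and might steady some positive character on C6 as the carboxyl group leaves. In the forecaster's view the carbonyl of the migrating group could take up electron density while it bridges. The forecaster concluded that none of these helps would change the cost by much, and it guessed the barrier accordingly.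

Where on the path would the top lie? The forecaster judged that the breaking and the making of bonds at C7 should run in balance, so that the transition state would be central. For the lengths, the forecaster expected the breaking bond to be strongly stretched. It expected the forming bond to nitrogen to be slightly shorter than the breaking one, since the carboxyl group would already have started to bond to nitrogen as it departs from carbon.

Now we turn to the calculation, geometry first. The reacting atoms C6, C4, N8 and C7 form a ring of four atoms at the saddle point. We start with the bond that is given up. The optimised reactant has C6-C7 at 1.54 Å at the reactant end of the path, and at the top of the path we find C6-C7 at 1.73 Å at the transition state. On this stretch, the forecast of 2.05 Å for C6-C7 was 0.32 Å too long. Next we look at where the carboxyl carbon is going. The saddle point shows C7-N8 at 1.62 Å, against C7-N8 at 1.39 Å at the product end of the path. The blind forecast of 1.95 Å for C7-N8 at the transition state was 0.33 Å too long. The ring-closing contact completes the geometry, with C6-C4 at 1.58 Å and C6-C4 at 1.50 Å at the product end of the path.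

How far has each bond come? One convention before we go on: by bond order is meant the Wiberg bond order in the IAO basis, by charge the IAO charge, at B3LYP-D3(BJ)/def2-SVP. For the ring closure, C6-C4 has covered 76% of the way to its product bond order at the transition state. For the bond to nitrogen, C7-N8 has covered 58% of the way to its product bond order, and for the bond that is given up, C6-C7 has covered 40% of the way to its product bond order. The isocyanate bond that stays in the ring carries an N8-C4 bond order of 1.41. We also learn that the path runs in one stage, and that on average the three forming and breaking bonds stand at 58% of their change in bond order at the transition state. As to the place of the top on the path, the blind forecast that the transition state would be central holds: the transition state is central.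

That leaves the energies, and for those we fix the convention once: barriers are counted from the minimum at the reactant end of the path; unless something else is named they are given in electronic energy, in the gas phase, at ωB97M-V/def2-TZVP//B3LYP-D3(BJ)/def2-SVP. Between the two ends the computed path has a reaction energy of 30.1 kcal/mol in electronic energy between the minima at the two ends of the path at ωB97M-V/def2-TZVP//B3LYP-D3(BJ)/def2-SVP in the gas phase. For the climb itself the calculation gives a barrier in electronic energy above the minimum at the reactant end of the path at ωB97M-V/def2-TZVP//B3LYP-D3(BJ)/def2-SVP in the gas phase that comes to 88.4 kcal/mol. Against that height, the blind forecast of 57.0 kcal/mol for the barrier in electronic energy above the minimum at the reactant end of the path at ωB97M-V/def2-TZVP//B3LYP-D3(BJ)/def2-SVP in the gas phase was 31.4 kcal/mol too low.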